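`C[O:1][C:5]Cl.C[SiH:4](C)C1CCC1`

Look at the two partners as drawn. C5 carries a chlorine and the oxygen O1 of a methoxy group, and it has just these two bonds. Si4 carries two methyl groups, a cyclobutyl ring and the hydrogen H4. Here is the reaction: `C[O:1][C:5]Cl.C[SiH:4](C)C1CCC1>>C[O:1][C@H:5](Cl)[Si:4](C)(C)C1CCC1`. What has to change? The C5-Si4 bond forms, the C5-H4 bond forms and the Si4-H4 bond breaks, so C5 ends up with four different groups on it.

The step drawn here, read from left to right, is an insertion of a singlet carbene into the Si-H bond of a hydrosilane.

The saddle point and the minima on both sides were optimised at B3LYP-D3(BJ)/def2-SVP in gas phase, and every other level you meet today is a single point on those geometries. So what are the open questions? What does each of the other levels do to the barrier? How high is the barrier at each level? And what reaction energy does each level give?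

Unless the sentence names something else, read every energy as electronic energy at B3LYP-D3(BJ)/def2-SVP in the gas phase and every barrier as measured from the separated molecules.

What does the dispersion term do? At B3LYP-D3(BJ)/def2-SVP, in electronic energy, the D3(BJ) dispersion term lowers the barrier, counted from the separated molecules, by 6.6 kcal/mol. Next comes M06-2X/6-311+G(d,p), and what does it do? With B3LYP-D3(BJ)/def2-SVP as the reference, M06-2X/6-311+G(d,p)//B3LYP-D3(BJ)/def2-SVP gives a barrier, counted from the separated molecules, that is 1.8 kcal/mol higher, in electronic energy in the gas phase. Change the basis set alone and you reach M06-2X/def2-TZVP. With B3LYP-D3(BJ)/def2-SVP as the reference, M06-2X/def2-TZVP//B3LYP-D3(BJ)/def2-SVP gives a barrier, counted from the separated molecules, that is 2.4 kcal/mol higher, in electronic energy in the gas phase. On to PBE0-D3(BJ)/def2-TZVP: what do you find there? With B3LYP-D3(BJ)/def2-SVP as the reference, PBE0-D3(BJ)/def2-TZVP//B3LYP-D3(BJ)/def2-SVP gives a barrier, counted from the separated molecules, that is 1.8 kcal/mol lower, in electronic energy in the gas phase. Then take ωB97M-V/def2-TZVP. With B3LYP-D3(BJ)/def2-SVP as the reference, ωB97M-V/def2-TZVP//B3LYP-D3(BJ)/def2-SVP gives a barrier, counted from the separated molecules, that is 2.5 kcal/mol higher, in electronic energy in the gas phase.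

Those were the shifts. And the barriers themselves, in the same order? With the saddle point and the minima on both sides kept as optimised at B3LYP-D3(BJ)/def2-SVP, the barrier in electronic energy above the separated molecules in the gas phase comes to 5.8 kcal/mol at B3LYP-D3(BJ)/def2-SVP, 12.4 kcal/mol at B3LYP/def2-SVP, 7.6 kcal/mol at M06-2X/6-311+G(d,p), 8.2 kcal/mol at M06-2X/def2-TZVP, 4.0 kcal/mol at PBE0-D3(BJ)/def2-TZVP and 8.3 kcal/mol at ωB97M-V/def2-TZVP.

Now turn to the other end of the step: where does the product lie? On the geometry's own footing you have a -66.5 kcal/mol reaction energy between the separate, relaxed molecules of the two sides, in electronic energy at B3LYP-D3(BJ)/def2-SVP in the gas phase. Strip out the dispersion term and you have a -59.6 kcal/mol reaction energy between the separate, relaxed molecules of the two sides, in electronic energy at B3LYP/def2-SVP//B3LYP-D3(BJ)/def2-SVP in the gas phase. The next two levels in your order give a -66.9 kcal/mol reaction energy between the separate, relaxed molecules of the two sides, in electronic energy at M06-2X/6-311+G(d,p)//B3LYP-D3(BJ)/def2-SVP in the gas phase and a -64.6 kcal/mol reaction energy between the separate, relaxed molecules of the two sides, in electronic energy at M06-2X/def2-TZVP//B3LYP-D3(BJ)/def2-SVP in the gas phase. The remaining two give a -66.8 kcal/mol reaction energy between the separate, relaxed molecules of the two sides, in electronic energy at PBE0-D3(BJ)/def2-TZVP//B3LYP-D3(BJ)/def2-SVP in the gas phase and a -63.4 kcal/mol reaction energy between the separate, relaxed molecules of the two sides, in electronic energy at ωB97M-V/def2-TZVP//B3LYP-D3(BJ)/def2-SVP in the gas phase.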